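Student: If I know two barriers in electronic energy, what happens to them on the way to the free energy?

Tutor: Let us take two computed cases and look at the drawings before any energy. The first reaction is `C=C[N:16]([CH3:11])[CH2:1][N:5](N)N>>C=C[N:16]=[CH2:1].N[N:5](N)[CH3:11]`, and the second reaction is `C[N:12](C)[C:4](=[O:14])[NH:2][CH:8]([OH:6])[OH:3]>>[H]/[O+:6]=[C-:8]\[OH:3].C[NH:12]C.[O:14]=[C:4]=[NH:2]`. They share no molecule, and we take them in turn.

Start with what goes into the first reaction, `C=C[N:16]([CH3:11])[CH2:1][N:5](N)N`. It is one open chain. N16 is an amine nitrogen with three carbon neighbours: a vinyl group, the methyl carbon C11 and the methylene carbon C1. C1 is the bridge to N5, and N5 bears two amino groups. Now read the right-hand side. The methyl group is found on the other nitrogen: C11-N5 forms. The bond that held the methyl group, C11-N16, breaks. The bridge is cut on the side of the two amino groups: N5-C1 breaks. The bond that remains to the methylene carbon, C1-N16, rises to a double bond. One bond forms and two break. What comes out is `C=C[N:16]=[CH2:1]`, a chain of four atoms with two double bonds in which N16 keeps its vinyl group, and `N[N:5](N)[CH3:11]`, in which N5 holds the methyl group beside its two amino groups. At the transition state the reacting atoms C11, N16, C1 and N5 form a ring of four atoms. How high does that saddle point lie, and in which kind of energy?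

Each barrier is counted from the minimum at the reactant end of the path; all stand at ωB97M-V/def2-TZVP on geometries from B3LYP-D3(BJ)/def2-SVP in the gas phase. Temperature 298.15 K; zero-point and thermal terms from the frequencies at B3LYP-D3(BJ)/def2-SVP. For the first reaction, in kcal/mol: 85.6 in electronic energy, 82.3 with zero-point energy, 82.4 as an enthalpy, 82.5 as a free energy (harmonic, 1 atm), 82.4 as a free energy (low modes after Grimme, 1 M).

Now the second reaction, which starts from `C[N:12](C)[C:4](=[O:14])[NH:2][CH:8]([OH:6])[OH:3]`. This is a urea. The carbonyl carbon C4 bears the oxygen O14 and two nitrogens. N12 carries two methyl groups. N2 carries one hydrogen and the carbon C8. C8 in turn bears the hydrogen H8 and two hydroxyl groups, with the oxygens O6 and O3. Read across the arrow again. The hydrogen on C8 ends on the dimethylamino nitrogen: N12-H8 forms and C8-H8 breaks. The urea comes apart on both sides of its middle: N12-C4 breaks and C8-N2 breaks. One bond forms and three break. In what is left of the urea core, N2-C4 rises to a double bond, which gives isocyanic acid, `[O:14]=[C:4]=[NH:2]`. The nitrogen with the new hydrogen leaves in dimethylamine, `C[NH:12]C`. The third product is `[H]/[O+:6]=[C-:8]\[OH:3]`: a carbon with two oxygens and nothing else on it, drawn with a positive formal charge on O6 and a negative one on C8, where C8-O6 rises to a double bond. At the transition state five of the eight named atoms form a ring, and a bond that changes lies outside it. What are the five numbers here?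

The barrier of the second reaction, kind by kind, in kcal/mol: 87.6 (electronic energy), 82.1 (with zero-point energy), 82.3 (enthalpy), 82.2 (free energy, harmonic, 1 atm), 82.0 (free energy, low modes after Grimme, 1 M).

Set side by side, in the second reaction a hydrogen is among the atoms whose bonds form or break, in the first reaction none is; both start from one molecule and end as more than one. The drawings show other differences too. The first reaction involves carbon, nitrogen and hydrogen alone and gives two products, both drawn free of formal charges. The second reaction has oxygen in it, gives three products, and one of them is drawn with a pair of formal charges. The rings at the two transition states have four and five atoms. There are likenesses to read off too: in each case a group leaves one atom and lands on a nitrogen, a single bond between carbon and nitrogen turns into a double bond, and the chain comes apart at a carbon that stands next to nitrogen.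

What does the zero-point energy do to each barrier? With the vibrations counted in, adding zero-point energy moves the second reaction's barrier by -5.5 kcal/mol and the first reaction's by -3.3 kcal/mol: the second reaction's step is the lower by 2.2 kcal/mol. And the step from enthalpy to free energy? In the calculation, from enthalpy to free energy (harmonic, 1 atm) the first reaction's barrier shifts by +0.1 kcal/mol and the second's by -0.1 kcal/mol: the two steps are about the same. How do the two zero-point steps stand among other computed reactions of their own kind? Among its kin, the first reaction's zero-point step, -3.3 kcal/mol, lies between the first and the last tenth of the 4,114 computed reactions from one molecule with no hydrogen among the atoms whose bonds form or break: median -1.8 kcal/mol, first and last tenth -3.3 kcal/mol and -0.8 kcal/mol. Likewise, the second reaction's zero-point step, -5.5 kcal/mol, lies between the first and the last tenth of the 2,905 computed reactions from one molecule with a hydrogen among the atoms whose bonds form or break: median -3.7 kcal/mol, first and last tenth -5.5 kcal/mol and -2.6 kcal/mol. The fifth kind of energy also changes the standard state. Moving the standard state from 1 atm to 1 M leaves both free-energy barriers as they are: in each reaction one species goes in and one saddle point comes out. Where do the two barriers then stand relative to each other? Over the whole walk, the second reaction's barrier is the higher by 2.0 kcal/mol in electronic energy and the lower by 0.4 kcal/mol in free energy (low modes after Grimme, 1 M): the two have changed places. How often does a pair of this kind show such a relation between its zero-point steps? For this pair, the zero-point step is the lower where a hydrogen is among the atoms whose bonds form or break, as in 82 of 100 pairs of this kind.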